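In `C/[N+:5]([O-:2])=[CH:7]/C#N.C[C:4]#[C:9]Br>>C[N:5]1[O:2][C:9](Br)=[C:4](C)[C@@H:7]1C#N`, two bonds have to be made, C7-C4 and O2-C9, while C7-N5 drops to a single bond and C4-C9 drops to a double bond. As drawn, from left to right, this step is a 1,3-dipolar cycloaddition of a nitrone to an alkyne.

Does any bond break outright? None does: every pair of atoms joined in the reactants stays joined in the product. N5-O2 is drawn as a single bond on both sides of the arrow.

What sits at the reacting atoms of the nitrone? N5 bears a methyl group and a formal positive charge, and it is double-bonded to C7. O2 bears the formal negative charge. C7 bears one hydrogen and the cyano group.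

What sits at the reacting atoms of the alkyne? Its triple bond joins C4 and C9. C4 bears a methyl group, and C9 bears the bromine.

Which end of the nitrone meets which end of the alkyne? As drawn, C7, the carbon with the cyano group, bonds to C4, the carbon with the methyl group. O2 bonds to C9, the carbon with the bromine.

What do the reacting atoms form at the saddle point? They form a ring of five atoms there.

What is new in the product? A ring runs through N5, O2, C9, C4 and C7, and the formal charges are gone. C9 now bears O2 as well as the bromine, and C7, which keeps its hydrogen and cyano group, is a stereocentre.

Geometries from B3LYP-D3(BJ)/def2-SVP; on them electronic energies in the gas phase, barriers from the separated molecules. At B3LYP-D3(BJ)/def2-SVP this step's barrier is 12.2 kcal/mol, at B3LYP-D3(BJ)/def2-TZVP 15.8 kcal/mol: a move by +3.6 kcal/mol. For that change the class's median is +4.6 kcal/mol over 194 steps computed alike; eight of ten lie between +3.8 kcal/mol and +5.4 kcal/mol; this step lies under the lower end of that span. The barrier at B3LYP-D3(BJ)/def2-SVP with the class's median added came within 0.8 kcal/mol of the barrier at B3LYP-D3(BJ)/def2-TZVP in eight of ten or more of these steps: allow for as much on a next step of the class. For this step the sum did not come within the allowance: 16.8 kcal/mol, 1.0 kcal/mol from its barrier at B3LYP-D3(BJ)/def2-TZVP; with nothing added the two barriers lie 3.6 kcal/mol apart; this step is itself among the 194 steps counted.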